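`C/[C:8](N)=[C:5](/N)[O:1][CH:2]=O`

The question is how C8-C2 is made and C2-O1 broken in `C/[C:8](N)=[C:5](/N)[O:1][CH:2]=O>>C[C@:8](N)([CH:2]=O)[C:5](N)=[O:1]`, and where the barrier of this step stands in its class. A carbon-carbon bond forms, a carbon-oxygen bond breaks, a carbon-oxygen single bond becomes a double bond and a carbon-carbon double bond becomes a single bond: this pattern the step shares with the other members of its class, steps that start from one molecule, all from a public data set, all recomputed alike. For the class it counts which bonds change and which of them share an atom, nothing else in the molecule; no member has more than 10 non-hydrogen atoms. The reactant is an open-chain formate ester of an enol, and its carbon-carbon double bond joins C5 and C8. C8 bears a methyl group and an amino group. C5 bears a second amino group and O1, the ester oxygen. Across the double bond, the methyl group on C8 is drawn trans to the amino group on C5. O1 links C5 to C2, the formyl carbon, which carries one hydrogen and a doubly bonded oxygen. The formyl group passes from O1 to C8: C8-C2 forms and C2-O1 breaks in the same step. C5-O1 rises to a double bond, and C5-C8 drops to a single bond. At the saddle point the reacting atoms C8, C2, O1 and C5 form a ring of four atoms. In the product, C8 is a stereocentre drawn with one configuration, bearing the methyl group, the amino group, the formyl group and C5. C5 is now the carbonyl carbon of a primary amide, with O1 as its carbonyl oxygen. Reactant and product are isomers with eight non-hydrogen atoms each and no ring. Both barriers are electronic energies in the gas phase, counted from the minimum at the reactant end of the path, on geometries from B3LYP-D3(BJ)/def2-SVP. Between M06-2X/def2-TZVP and ωB97M-V/def2-TZVP this step's barrier moves by -1.9 kcal/mol: from 37.0 kcal/mol to 35.1 kcal/mol. Eight of ten of the 82 steps of its class computed alike show a move between -3.8 kcal/mol and -1.1 kcal/mol, with a median of -3.0 kcal/mol: this step lies inside that span. The barrier at ωB97M-V/def2-TZVP of a next step computed alike is estimated by its barrier at M06-2X/def2-TZVP with the class's median added, give or take 1.9 kcal/mol: eight of ten or more of the counted steps lay inside. Taken as it is, this step's barrier at M06-2X/def2-TZVP misses the one at ωB97M-V/def2-TZVP by 1.9 kcal/mol; adding the median gives 34.0 kcal/mol and leaves 1.1 kcal/mol: within the allowance. This step belongs to the 82 steps counted.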